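`CO[C:3](=O)[C@@:2]1(C)[CH:7]=[CH:4][C:9](c2cc(F)cc(F)c2)=[CH:6]1>>CO[C:3](=O)[C@H:6]1[C:2](C)=[CH:7][CH:4]=[C:9]1c1cc(F)cc(F)c1`

`COC(=O)C[C:9]1=[CH:6][C@:2](C)([C:3](=O)OC)[CH:7]=[CH:4]1>>COC(=O)C[C:9]1=[CH:4][CH:7]=[C:2](C)[C@H:6]1[C:3](=O)OC`

As drawn, from left to right, either reaction is a [1,5]-sigmatropic shift of an acyl group around a cyclopentadiene ring.

The single change between the two structures is the group on C9: the 3,5-difluorophenyl member carries a phenyl ring bearing two fluorine atoms, and the (methoxycarbonyl)methyl member carries a methylene group linked to a methyl ester. Everything else is common to both reactants. Each has a five-membered carbocycle with the ring atoms in the order C2, C7, C4, C9, C6. C2 is the one saturated ring atom, and it bears a methyl group and a methoxycarbonyl group whose carbonyl carbon is C3. The ring double bonds are drawn between C7 and C4 and between C9 and C6. In both reactions the C3-C6 bond forms and the C3-C2 bond breaks. The methoxycarbonyl group passes from C2 to the neighbouring ring atom C6, and the methyl group stays on C2. In the ring, C2-C7 and C9-C4 each rise to a double bond, and C6-C9 and C4-C7 each drop to a single bond. The varied group sits on C9, the atom next to C6, which takes up the new bond, and C9 keeps its three neighbours. Each product is a cyclopentadiene whose saturated ring atom is C6, bearing a hydrogen and the methoxycarbonyl group.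

Both members' barriers are counted from the reactant at its lowest located minimum; two barriers that lie 1.0 kcal/mol or less apart count as too close to call; the geometries come from B3LYP-D3(BJ)/def2-SVP for both kinds of energy, the harmonic frequencies from the same level; the level and the medium stay the same throughout: B3LYP-D3(BJ)/def2-SVP, in the gas phase; 298.15 K and 1 atm, ideal gas, are the conditions of the free energies.

In electronic energy the calculation gives 26.5 kcal/mol for the 3,5-difluorophenyl member and 25.4 kcal/mol for the (methoxycarbonyl)methyl member: the two lie 1.1 kcal/mol apart, and the (methoxycarbonyl)methyl member has the lower barrier.

The 3,5-difluorophenyl member's barrier stands at 27.1 kcal/mol and the (methoxycarbonyl)methyl member's at 26.7 kcal/mol in free energy; at 0.4 kcal/mol apart the two are too close to call.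

The barriers move by +0.6 kcal/mol for the 3,5-difluorophenyl member and by +1.3 kcal/mol for the (methoxycarbonyl)methyl member between electronic energy and free energy; taken as the (methoxycarbonyl)methyl member's barrier less the 3,5-difluorophenyl member's, the gap is -1.1 kcal/mol in electronic energy and -0.4 kcal/mol in free energy, a move of 0.7 kcal/mol.

For the 119 pairs counted in this class, which 98 reactions make up, the sizes of the moves have these medians: 0.6 kcal/mol for a barrier, 0.4 kcal/mol for a gap; for eight of ten gaps the move is 1.1 kcal/mol or less; the order that is called in electronic energy, in 33 pairs, stands in free energy in 24, is turned round in none and is too close to call in 9; this pair is one of those counted.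

If a further pair of this class is in question, carry the gap over from electronic energy to free energy unchanged and allow 1.1 kcal/mol, which covers eight cases of ten; a barrier by itself moves by 0.6 kcal/mol in the median, more than a gap (0.4 kcal/mol) but less than twice as far; what is counted is what the change of the kind of energy does to a pair's gap, not the error of the harmonic treatment.

This pair's gap moves by 0.7 kcal/mol, within the allowance of 1.1 kcal/mol; the order of the two is called in electronic energy and too close to call in free energy.

How often such an estimate holds was counted on some computed cases of the class; for further cases it may hold less often.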